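Start with the neighbours, the groups that flank the bond you are about to turn, and keep all four in view each time. Here is the first drawing: `C[c:7]1c2cc(Cl)cc(Cl)c2[o:2][c:6]1-[c:1]1[n:3](-[c:4]2ccccc2)nc(C(=O)NN)[cH:5]1`. Bond C1-C6 joins a pair of five-membered rings. C1 belongs to a ring with two adjacent nitrogens, N3 among them, and on its far side that ring carries a carbonyl group ending in a chain of two nitrogens. C6 belongs to a ring holding O2, and this ring is fused to a benzene ring with two chlorine atoms. What touches the axis? Around C1-C6 of molecule A, C5 bears a hydrogen, N3 bears an aryl ring, O2 is bare and C7 bears a methyl group. Which atoms meet as the rings pass through the flat form? In the flat form of molecule A N3 lines up with O2, and C5 with C7.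

Now read the second drawing in the same way: `COc1cc(C(=O)c2c[n:15][n:11](-[c:13]3[cH:10]ccc[c:12]3C)[c:8]2[NH2:14])cc(OC)c1OC`. Bond N11-C13 joins a five-membered ring with two adjacent nitrogens to a benzene ring. On the other side of the five-membered ring, a carbonyl group links it to a second benzene ring carrying three methoxy groups. Around N11-C13 of molecule B, N15 is bare, C8 bears an amino group, C10 bears a hydrogen and C12 bears a methyl group. The label H14 marks a hydrogen of the nitrogen attached to C8, and H10 marks the hydrogen on C10. At the top of the barrier C8 of molecule B faces C10 and N15 faces C12.

The third drawing follows: `Cc1c[cH:18][c:16](-[n:23]2[n:20]c(-c3nnc(Nc4ccccc4F)o3)c(=O)c[c:22]2[CH3:17])[c:21](C)c1`. Bond N23-C16 joins a six-membered ring to a benzene ring. The six-membered ring holds the adjacent nitrogens N23 and N20 and a ketone carbonyl. It also carries a five-membered ring with two nitrogens and an oxygen, and an amino link runs from there to a benzene ring with a fluorine atom. Next to the axis of molecule C, N20 is bare, C22 bears a methyl group, C18 bears a hydrogen and C21 bears a methyl group. The label H17 sits on the methyl carbon attached to C22, and H18 sits on C18. At the top of the barrier C22 of molecule C faces C18 and N20 faces C21.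

The step, each time, is a biaryl-type turn through the plane. How do the barriers rank? Take the ground rules first. Energies are electronic, for the gas phase, and a barrier counts from the starting minimum. OrbMol v2 mimics ωB97M-V/def2-TZVPD; it is a neural network potential and no DFT calculation; each barrier comes from one starting conformer only.

On the first path you pay a climb of 2.0 kcal/mol to the saddle point for molecule A. At the top of the barrier the twist of one ring against the other of molecule A comes to 1°; it is about 45° in the starting form and about 45° in the final form. C4···O2 of molecule A at 2.77 Å is the closest contact on its side at the top of the barrier. The motion takes a turn about N3-C4 of molecule A with it. Start and end of molecule A differ by 0.1 kcal/mol and count as level.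

The second path passes through a saddle point 10.9 kcal/mol above the start for molecule B. At the top of the barrier the twist about N11-C13 of molecule B comes to 10°; it is about 60° in the starting form and about 65° in the final form. The nearest approach on that side of molecule B is H14···H10 at 1.75 Å. 0.4 kcal/mol parts the two ends of molecule B, which count as level.

The third path carries a 17.3 kcal/mol barrier for molecule C. The twist about N23-C16 of molecule C is about 75° in the starting form, 0° at the top of the barrier and about 80° in the final form. H17···H18 of molecule C at 1.90 Å is the closest contact on its side at the top of the barrier. 0.5 kcal/mol parts the two ends of molecule C, which count as level.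

Hold on to the limits as you compare them. One saddle point was located for each; other ways were not computed. These are different molecules, so a gap between them need not come from the axis or ring alone. Ranked by rising barrier: molecule A, molecule B, molecule C.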